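Student: What happens when this molecule closes its ring?

Tutor: Start with the drawing: `C1(C)(C)N=C(N=C(N)N1c1c(OC[CH:6]=[CH2:1])[c:5]ccc1)N>>C1(C)(C)N(c2ccc[c:5]3c2OC[CH:6][CH2:1]3)C(=NC(=N1)N)N`. C5 is a carbon of the benzene ring. It carries no hydrogen and bears the unpaired electron. Its neighbour in that ring carries an oxygen, and the oxygen is joined to a methylene group, which is joined in turn to C6. C6 has one hydrogen and a double bond to C1, a methylene end. One position further round the benzene ring sits a nitrogen belonging to a second ring, made of three nitrogens and three carbons, with two amino groups and two methyl groups on it.

Now compare the two sides. C1-C5 forms, and C1-C6 falls to a single bond, which leaves the unpaired electron on C6. The new ring holds C5, the oxygen-bearing carbon, the oxygen, the methylene group, C6 and C1. What happens here is a closure of a six-membered ring by an aryl radical onto an allyl group.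

How close are C1 and C5 at the transition state, and how long is C1-C6 there? The reactant has a C1-C6 distance of 1.32 Å at the start of the path. The transition state shows C1-C5 of length 2.30 Å in the transition state and C1-C6 measuring 1.34 Å in the transition structure. The product has C1-C5 at 1.51 Å at the path's end and C1-C6 measuring 1.48 Å at the path's product end.

How high does the barrier lie, and where does the step finish? For the energies, gas-phase electronic energy is meant, counted from the starting minimum. The origin of both geometries and energies is OrbMol v2, which is a neural network potential. The calculation arrives at a barrier that comes to 7.2 kcal/mol. The step comes out with a reaction energy of -39.5 kcal/mol between the path's two minima. The path started from one initial conformer. The potential aims to copy ωB97M-V with def2-TZVPD.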